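Start with what hangs on each reacting atom. On one side is the nitrile oxide `C[C:2]#[N+:3][O-:4]`: C2 carries a methyl group and is triple-bonded to N3, N3 bears the formal plus charge, and O4, joined to N3, bears the formal minus charge. On the other side is the unsaturated aldehyde `C/[CH:5]=[CH:1]/C=O`: C5 carries a methyl group, C1 carries the aldehyde group, and a double bond joins the two. The alkene carbons therefore bear different groups, and the two ends of the three-atom unit are different as well, one carbon and one oxygen.

The reaction as drawn is `C[C:2]#[N+:3][O-:4].C/[CH:5]=[CH:1]/C=O>>C[C:2]1=[N:3][O:4][C@H:5](C)[C@H:1]1C=O`. Reading the labels across the arrow settles which end goes where. The carbon end of the three-atom unit, C2, bonds to C1, the alkene carbon bearing the aldehyde group. The oxygen end, O4, bonds to C5, the alkene carbon bearing the methyl group. Two bonds form, C2-C1 and O4-C5. C1-C5 drops to a single bond, and C2-N3 drops to a double bond.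

The product `C[C:2]1=[N:3][O:4][C@H:5](C)[C@H:1]1C=O` is a five-membered ring made of C2, N3, O4, C5 and C1. Both methyl groups and the aldehyde group sit on that ring as substituents, and the carbon-oxygen double bond of the aldehyde is still there in the product. C5 and C1 are stereocentres as drawn. Nothing leaves, so every atom of both partners ends up in the one product. At the saddle point the reacting atoms form a ring of five atoms. How high is that pass?

No structure was relaxed in a solvent: each number there rests on single points at the gas-phase geometries and is set against the gas phase; energies are electronic, at B3LYP-D3(BJ)/def2-SVP, the barrier counted from the complex of the two partners; 0.5 kcal/mol or less counts as about the same. The calculation gives the step a barrier of 14.9 kcal/mol in the gas phase. Acetonitrile raises the barrier by 0.2 kcal/mol in the conductor-like model and raises it by 0.2 kcal/mol in SMD: both count as about the same as in the gas phase. Toluene raises the barrier by 0.1 kcal/mol in the conductor-like model and raises it by 0.6 kcal/mol in SMD: the first counts as about the same as in the gas phase. Acetonitrile and toluene leave the barrier about where the other does, 0.1 kcal/mol apart, both in the conductor-like model. The charges are IAO charges. The labelled atoms are C2, N3 and O4 of the nitrile oxide and C5 and C1 of the alkene; at them C2-C1 and O4-C5 form, C1-C5 drops to a single bond, and C2-N3 drops to a double bond. Signs aside, the labelled atoms bear about as much charge at the transition state as at the reactant end of the path. In every 100 steps computed alike whose labelled atoms bear about as much charge, signs aside, at the transition state, acetonitrile in the conductor-like model lowers the barrier in 54, raises it in 13 and leaves it about the same in 33: this step belongs to the 33 with about the same barrier; in SMD acetonitrile leaves this step's barrier about the same.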